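What the forecaster had in front of it were the structures, the bonds that change, the level, the medium and the question asked; it had no number of the calculation. The reactant `C[c:4]1[n:8][n:3][n:9](-c2ccccc2)[n:2]1` is a five-membered ring of one carbon and four nitrogen atoms, with a methyl group on C4 and a phenyl group on N9. N8 and N3 are neighbours in the ring, and C4 and N9 are both joined to N2. The bonds C4-N8 and N9-N3 break in this step. The pair N8 and N3 leaves as dinitrogen, `N#N`, and the chain of C4, N2 and N9 remains as `CC#[N+][N-]c1ccccc1`, still carrying both substituents.

The forecaster pictured the ring unravelling into two fragments in a retro-cycloaddition. It reasoned that the very strong triple bond of dinitrogen would drive the step, helped by the gain in translational entropy from one molecule becoming two. It argued that the loss of the ring's stabilization would stand against this, along with the cost of building a high-energy, formally charge-separated chain. The forecaster thought the phenyl group would help by delocalizing the negative charge gathering on N9 as N9-N3 stretched. It expected mild donation from the methyl group to the nitrilium-type centre taking shape at C4. The forecaster judged that neither group would be a strong activator.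

For the transition state, the forecaster expected C4-N8 to be stretched more than N9-N3. It reasoned that C4 would rehybridize toward a linear centre and that its bond to the leaving nitrogen would weaken first. The forecaster argued that N9-N3 would lag slightly, since the phenyl-bearing N9 would stabilize the developing charge only once considerable separation had occurred. The forecaster assumed that the ring would have to be largely destroyed and the triple bond largely built before the energy turned downhill. It thought the reaction would be enthalpically uphill apart from entropy. It concluded that the transition state would resemble the products more than the reactant and would be late.

Unless something else is named, an energy here is a free energy (low modes after Grimme, 1 atm) at ωB97M-V/def2-TZVP on geometries from B3LYP-D3(BJ)/def2-SVP in the gas phase, and a barrier is counted from the minimum at the reactant end of the path. For the climb out of the ring, the calculation gives a barrier in free energy (low modes after Grimme, 1 atm) above the minimum at the reactant end of the path at ωB97M-V/def2-TZVP//B3LYP-D3(BJ)/def2-SVP in the gas phase that comes to 42.7 kcal/mol. The blind forecast of 37.0 kcal/mol for the barrier in free energy (low modes after Grimme, 1 atm) above the minimum at the reactant end of the path at ωB97M-V/def2-TZVP//B3LYP-D3(BJ)/def2-SVP in the gas phase was 5.7 kcal/mol too low. The step as a whole comes out with a reaction energy in free energy (low modes after Grimme, 1 atm) between the minima at the two ends of the path at ωB97M-V/def2-TZVP//B3LYP-D3(BJ)/def2-SVP in the gas phase that comes to 12.7 kcal/mol.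

The optimised geometries have C4-N8 at 1.36 Å at the reactant end of the path and C4-N8 at 1.78 Å at the transition state. The forecast of 2.10 Å for C4-N8 was 0.32 Å too long. The other breaking bond appears as N9-N3 at 1.33 Å at the reactant end of the path and N9-N3 at 2.19 Å at the transition state. The forecast of 1.95 Å for N9-N3 was 0.24 Å too short. The forecast that C4-N8 would be stretched more than N9-N3 does not hold: N9-N3 is the more stretched of the two.

The bond orders are of Wiberg's kind, in the IAO basis and the charges are IAO charges, at B3LYP-D3(BJ)/def2-SVP. The saddle point carries C4-N8 with a bond order of 0.53 at the transition state and N9-N3 with a bond order of 0.31. The bonds within the two fragments appear as C4-N2 with a bond order of 1.91 and N3-N8 with a bond order of 2.51. C4-N8 has covered 60% of the way to its product bond order, and N9-N3 has covered 76% of the way to its product bond order. The two breaking bonds have made 68% of their change in bond order on average. The path runs in one stage, with a synchronicity of 0.88 at the transition state. The blind forecast that the transition state would be late holds: this is a late transition state.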